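The groups on the reacting atoms can be read straight off the drawing of the step, `CC(C)(C)/[CH:7]=[CH:5]\[CH2:3][SiH3:9]>>CC(C)(C)[C@@H:7]([CH:5]=[CH2:3])[SiH3:9]`. As drawn, from left to right, this step is a 1,3-silyl shift of an allylsilane.

The reactant is an open chain of three carbons with a group at each end. C3 is a methylene carbon: it carries two hydrogens, and Si9 sits on it as a silyl group with three hydrogens of its own. C5 is the middle carbon, with one hydrogen beside its two carbon neighbours. C7 is the other alkene carbon, with one hydrogen and a tert-butyl group, whose central carbon bears three methyl groups and no hydrogen. C5 and C7 share the double bond, and that double bond is drawn cis: the tert-butyl group and C3 stand on the same side of it. Neither molecule has a ring, and silicon is the one atom in either that is neither carbon nor hydrogen.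

Four bonds change in this step. Si9-C3 breaks and Si9-C7 forms. C3-C5 rises to a double bond, and C5-C7 drops to a single bond. The tert-butyl group stays on C7, the three hydrogens stay on Si9, and no hydrogen changes its place.

What is new in the product, `[CH2:3]=[CH:5][C@@H:7]([SiH3:9])C(C)(C)C`, is a vinyl group on a stereocentre: C7 now bears one hydrogen, the tert-butyl group, Si9 and C5, four different groups, drawn in one configuration, and C3 is a methylene end.

Electronic energies in the gas phase, barriers from the reactant at its lowest located minimum; both levels on geometries from B3LYP-D3(BJ)/def2-SVP. The barrier of this step: 48.9 kcal/mol at M06-2X/def2-TZVP; 50.3 kcal/mol at ωB97M-V/def2-TZVP; the move, +1.4 kcal/mol. Its class, 138 steps computed alike, has a median of +1.5 kcal/mol for that change, with eight of ten from +1.1 kcal/mol to +2.0 kcal/mol: this step lies inside that span. In eight of ten or more of these steps the class's median, added to the barrier at M06-2X/def2-TZVP, gave the barrier at ωB97M-V/def2-TZVP to within 0.5 kcal/mol: on a next step of the class computed alike allow for that much. For this step the sum is 50.4 kcal/mol and the barrier at ωB97M-V/def2-TZVP 50.3 kcal/mol: 0.1 kcal/mol apart, within the allowance; without the median added the miss is 1.4 kcal/mol; this step is one of the 138 steps counted.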